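`CC(C)c1cc[c:6]([O:4]/[CH:8]=[N:2]/C)nc1`

A: What stays the same in both reactions is the chain on the pyridine ring: C6 carries O4, O4 is bonded to C8, C8 is double-bonded to N2, and N2 bears a methyl group. The two reactions are `CC(C)c1cc[c:6]([O:4]/[CH:8]=[N:2]/C)nc1>>CC(C)c1cc[c:6]([N:2](C)[CH:8]=[O:4])nc1` and `C/[N:2]=[CH:8]/[O:4][c:6]1ccccn1>>C[N:2]([CH:8]=[O:4])[c:6]1ccccn1`. In each, C6-N2 forms and C6-O4 breaks. O4-C8 rises to a double bond and C8-N2 drops to a single bond. C8 keeps both O4 and N2 throughout, and C6 trades O4 for N2.

B: And what differs?

A: One group. The isopropyl member has an isopropyl group on the ring carbon opposite C6, and the hydrogen member has a hydrogen on that carbon. No bond forms or breaks at that carbon, and it is neither a reacting atom nor a neighbour of one.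

B: So the change sits across the ring from the reacting atoms. What does it do to the barrier? Does anything move at the transition state, in the two bonds at C6 or in the charges on the reacting atoms? And where does each step end?

A: Take the barrier to begin with. The setting, unless another is named: electronic energy, ωB97M-V/def2-TZVP//B3LYP-D3(BJ)/def2-SVP, the gas phase, with a barrier measured from the reactant at its lowest located minimum. In the calculation, going from the hydrogen member to the isopropyl member raises the barrier in electronic energy above the reactant at its lowest located minimum at ωB97M-V/def2-TZVP//B3LYP-D3(BJ)/def2-SVP in the gas phase by 1.6 kcal/mol, from 39.7 kcal/mol to 41.3 kcal/mol. For what comes next, charges are IAO charges and bond orders are Wiberg bond orders in the IAO basis, at B3LYP-D3(BJ)/def2-SVP.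

B: Now the transition state of each member. Both drawn bonds meet at C6, the ring atom opposite the isopropyl group. The question for each member is how C6-N2 stands against C6-O4. Which of the two has come further?

A: For the bond that breaks and the bond that forms, at the transition state of the isopropyl member, C6-O4 and C6-N2 are about equally far along. Turning to the hydrogen member, C6-O4 and C6-N2 are about equally far along at the transition state of the hydrogen member.

B: That compares the bonds within each member. What about one member against the other: the share of its change that each bond has made, and the charges on C6, O4 and N2?

A: Side by side, the two members are about the same in the share of its change in bond order that C6-N2 has made, the share of its change in bond order that C6-O4 has made, the charge on C6, the charge on O4 and the charge on N2, all at the transition state.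

B: Where does the saddle point lie on the path from reactant to product?

A: On that, the transition state is central in both members.

B: Then the end of the step, with N2 on C6 and O4 doubly bonded to C8. What energy does each product come to, counted from its reactant?

A: For the two ends of the path, the reaction energy in electronic energy between the reactant and the product, each at its lowest located minimum at ωB97M-V/def2-TZVP//B3LYP-D3(BJ)/def2-SVP in the gas phase for the hydrogen member, -22.1 kcal/mol, and that for the isopropyl member, -22.1 kcal/mol, are about the same.

B: Once again the barrier, this time with the energies from the method that produced the geometries. What do the two members have there?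

A: There, the barrier in electronic energy above the reactant at its lowest located minimum at B3LYP-D3(BJ)/def2-SVP in the gas phase for the isopropyl member, 41.2 kcal/mol, is higher than that for the hydrogen member, 40.0 kcal/mol.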